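Notes to self, barrier bookkeeping for one saddle point. Bonds to make in `CC[C:5]#[N+:7][O-:1].CC[CH:2]=[S:8]>>CC[C:5]1=[N:7][O:1][C@H:2](CC)[S:8]1`: C5-S8 and O1-C2. Nothing breaks outright on the drawing. S8-C2 drops to a single bond, and C5-N7 is drawn triple on the left and double on the right. C5, N7, O1, C2 and S8 end up in one ring of five atoms. The step drawn here, read from left to right, is a 1,3-dipolar cycloaddition of a nitrile oxide to a thiocarbonyl group.

Open questions: how high is this saddle point, in which kind of energy, and counted from where? Does one number do, or do I have to carry several?

Start with the plain convention. The level is ωB97M-V/def2-TZVP//B3LYP-D3(BJ)/def2-SVP in the gas phase, the energies are given in electronic energy and a barrier is counted from the separated molecules, unless something else is named. On that footing the step has a barrier of 2.0 kcal/mol at ωB97M-V/def2-TZVP//B3LYP-D3(BJ)/def2-SVP in the gas phase, in electronic energy, above the separated molecules.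

Now walk through the kinds of energy. Zero-point energy comes next, and the step has a barrier of 2.8 kcal/mol at ωB97M-V/def2-TZVP//B3LYP-D3(BJ)/def2-SVP in the gas phase, in electronic energy with zero-point energy, above the separated molecules. In enthalpy the calculation gives a barrier of 2.4 kcal/mol at ωB97M-V/def2-TZVP//B3LYP-D3(BJ)/def2-SVP in the gas phase, in enthalpy, above the separated molecules. The harmonic free energy brings a barrier of 14.8 kcal/mol at ωB97M-V/def2-TZVP//B3LYP-D3(BJ)/def2-SVP in the gas phase, in free energy (harmonic, 1 atm), above the separated molecules.

The treatment after Grimme places each vibration's entropy between that of a harmonic oscillator and that of a free rotor, the softer the vibration the closer to the rotor, while zero-point energy and enthalpy stay harmonic. With that treatment the step has a barrier of 15.6 kcal/mol at ωB97M-V/def2-TZVP//B3LYP-D3(BJ)/def2-SVP in the gas phase, in free energy (low modes after Grimme, 1 atm), above the separated molecules.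

The standard state is the last switch. The same treatment on the other standard state comes to a barrier of 13.7 kcal/mol at ωB97M-V/def2-TZVP//B3LYP-D3(BJ)/def2-SVP in the gas phase, in free energy (low modes after Grimme, 1 M), above the separated molecules. The harmonic version there comes to a barrier of 12.9 kcal/mol at ωB97M-V/def2-TZVP//B3LYP-D3(BJ)/def2-SVP in the gas phase, in free energy (harmonic, 1 M), above the separated molecules.

So far every count began at the separated molecules. A second starting point gives the step a barrier of 7.5 kcal/mol at ωB97M-V/def2-TZVP//B3LYP-D3(BJ)/def2-SVP in the gas phase, in electronic energy, above the complex of the two partners. The free-energy count from the same complex comes to a barrier of 9.4 kcal/mol at ωB97M-V/def2-TZVP//B3LYP-D3(BJ)/def2-SVP in the gas phase, in free energy (low modes after Grimme, 1 atm), above the complex of the two partners.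

Now the distance between the two zeros. Counted from the complex of the two partners the barrier in electronic energy at B3LYP-D3(BJ)/def2-SVP in the gas phase is 7.6 kcal/mol higher than counted from the separated molecules. Keep basis-set superposition in mind: with a double-zeta basis, partners that sit close use each other's basis functions, so the complex and the saddle point both come out a few kcal/mol too low relative to the separated molecules.

Last, where the step leads. The step shows a -44.3 kcal/mol reaction energy at ωB97M-V/def2-TZVP//B3LYP-D3(BJ)/def2-SVP in the gas phase, in electronic energy, between the minima at the two ends of the path. The path has a -35.8 kcal/mol reaction energy at B3LYP-D3(BJ)/def2-SVP in the gas phase, in electronic energy, between the minima at the two ends of the path.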